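`C[C@:1]12C[C@@H](Cc3ccccc3)[C@H:6]([N:2]=[N:7]1)[N:5]=[N:8]2`

How high is the barrier for this step, and how far does the number differ from one level of theory to another?

Let us take it from the bonds. The two that have to break are C1-N8 and N5-C6, in the step `C[C@:1]12C[C@@H](Cc3ccccc3)[C@H:6]([N:2]=[N:7]1)[N:5]=[N:8]2>>C[C:1]1=[N:7][N:2]=[CH:6][C@H](Cc2ccccc2)C1.[N:5]#[N:8]`. C1 carries the methyl group and C6 a hydrogen, and these two carbons are the bridgeheads of the reactant. Three bridges join them: N7 and N2, N8 and N5, and a two-carbon bridge that holds the benzyl group. Lose the bridge of N8 and N5, and that pair leaves as dinitrogen, where N8-N5 rises to a triple bond. In the six-membered ring of the product, C1-N7 and C6-N2 each rise to a double bond, and N2-N7 drops to a single bond. The step drawn here, read from left to right, is a retro-Diels-Alder loss of dinitrogen from the bridged adduct of an azine and an alkene or allene.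

Two questions stand open. How high is the saddle point between these two sides, and what does each level give for it? The saddle point and the minima on both sides were optimised at B3LYP-D3(BJ)/def2-SVP in the gas phase, and every other level here is a single point on those structures. Here the level is B3LYP-D3(BJ)/def2-SVP in the gas phase, energies are told in electronic energy and a barrier is measured from the reactant at its lowest located minimum, save where something else is named.

For the structures as optimised, the calculation finds a barrier that comes to 10.7 kcal/mol above the reactant at its lowest located minimum, in electronic energy at B3LYP-D3(BJ)/def2-SVP in the gas phase. The whole step comes with a -32.0 kcal/mol reaction energy between the separate, relaxed molecules of the two sides, in electronic energy at B3LYP-D3(BJ)/def2-SVP in the gas phase.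

Now strip the dispersion term away. That leaves a barrier that comes to 10.1 kcal/mol above the reactant at its lowest located minimum, in electronic energy at B3LYP/def2-SVP//B3LYP-D3(BJ)/def2-SVP in the gas phase. At B3LYP-D3(BJ)/def2-SVP, in electronic energy, the D3(BJ) dispersion term moves the barrier, counted from the reactant at its lowest located minimum, by 0.6 kcal/mol: the two values count as about the same. The whole step then carries a -34.2 kcal/mol reaction energy between the separate, relaxed molecules of the two sides, in electronic energy at B3LYP/def2-SVP//B3LYP-D3(BJ)/def2-SVP in the gas phase.

Which barrier belongs to the next level? The single point there gives a barrier that comes to 14.2 kcal/mol above the reactant at its lowest located minimum, in electronic energy at PBE0-D3(BJ)/def2-SVP//B3LYP-D3(BJ)/def2-SVP in the gas phase. In electronic energy in the gas phase, the change from B3LYP-D3(BJ)/def2-SVP to PBE0-D3(BJ)/def2-SVP//B3LYP-D3(BJ)/def2-SVP raises the barrier, counted from the reactant at its lowest located minimum, by 3.5 kcal/mol. For the whole step, the same single point has a -23.5 kcal/mol reaction energy between the separate, relaxed molecules of the two sides, in electronic energy at PBE0-D3(BJ)/def2-SVP//B3LYP-D3(BJ)/def2-SVP in the gas phase.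

And the remaining level? Its single point comes out with a barrier that comes to 15.0 kcal/mol above the reactant at its lowest located minimum, in electronic energy at ωB97X-D/def2-SVP//B3LYP-D3(BJ)/def2-SVP in the gas phase. In electronic energy in the gas phase, the change from B3LYP-D3(BJ)/def2-SVP to ωB97X-D/def2-SVP//B3LYP-D3(BJ)/def2-SVP raises the barrier, counted from the reactant at its lowest located minimum, by 4.3 kcal/mol. The step as drawn closes with a -30.8 kcal/mol reaction energy between the separate, relaxed molecules of the two sides, in electronic energy at ωB97X-D/def2-SVP//B3LYP-D3(BJ)/def2-SVP in the gas phase.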